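Which bonds are made and broken in `C[S:6]c1ccccc1Cl.C1CC1[C:5](=[O:4])[O:3][OH:2]>>C[S@:6](c1ccccc1Cl)=[O:2].C1CC1[C:5]([OH:4])=[O:3]`, how far does the barrier of this step move between two kinds of calculation on one set of geometries, and what is to be allowed for on a next step of its class?

The step drawn here, read from left to right, is an oxidation of a sulfide or thiophene at sulfur by a peracid.

Two bonds form, S6-O2 and H2-O4, and two break, O2-H2 and O2-O3. Besides these, O3-C5 rises to a double bond and C5-O4 drops to a single bond.

In the sulfide, S6 is bonded to two carbon atoms, one of a methyl group and one of a benzene ring, and it bears no oxygen. The ring carbon next to the one bonded to S6 carries a chlorine atom. In the peracid, C5 carries O4 as its carbonyl oxygen and is singly bonded to O3. O3 is joined to O2, and O2 carries H2, the one hydrogen of the peroxide unit. The remaining substituent on C5 is a cyclopropyl group. That group is a three-membered carbon ring.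

Both transferred atoms come from the peracid: O2 goes to S6, and H2 goes to O4 within the same molecule. New in the products is a sulfoxide, in which S6 bears the methyl group, the chlorinated benzene ring and O2, drawn with a defined configuration at S6. Also new is a carboxylic acid, in which C5 bears O3 as its carbonyl oxygen and O4 carries the former H2. The chlorine atom, the methyl group and the cyclopropyl group stay as drawn, and all four species are neutral.

Counted from the separated molecules: electronic energies, gas phase, geometries from B3LYP-D3(BJ)/def2-SVP throughout.

This step's barrier is 19.5 kcal/mol at M06-2X/def2-TZVP and 16.1 kcal/mol at ωB97M-V/def2-TZVP: it moves by -3.4 kcal/mol.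

Eight of ten of the 56 steps of its class computed alike show a move between -3.6 kcal/mol and -2.9 kcal/mol, with a median of -3.1 kcal/mol: this step lies inside that span.

For a next step of this class computed alike: add the class's median to the barrier at M06-2X/def2-TZVP and allow for 0.5 kcal/mol: so near the sum came to the barrier at ωB97M-V/def2-TZVP in eight of ten or more of these steps.

This step's own sum, 16.4 kcal/mol, misses its barrier at ωB97M-V/def2-TZVP by 0.3 kcal/mol: within the allowance.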